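`N#CC[S@:9]([S:4][CH3:1])=[O:2]>>[CH2:1]=[S:4].N#CC[S:9][OH:2]`

`CC[S@@:9](=[O:2])[S:4][CH3:1]>>CC[S:9][OH:2].[S:4]=[CH2:1]`

One class holds both reactions shown: taken from left to right as drawn, either one is a syn elimination of a thiosulfinate over five centres, giving a thiocarbonyl compound and a sulfenic acid.

The single change between the two structures is the group on S9: the cyanomethyl member has a cyanomethyl group there, the ethyl member an ethyl group. The left-hand side of each reaction is one molecule, a thiosulfinate in which S9 carries O2, the changed group and S4, and S4 carries the methyl carbon C1 with its hydrogen H1. The right-hand side of each is two molecules: the thiocarbonyl compound made of C1 and S4, and the sulfenic acid that holds S9, O2 and H1. The right-hand side has the new bond H1-O2. Gone are H1-C1 and S4-S9. C1-S4 rises to a double bond, and S9-O2 drops to a single bond. The changed group is bonded directly to S9 on the left-hand side, and on the right-hand side it is bonded to S9 in the sulfenic acid.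

Two reaction energies within 1.0 kcal/mol of each other are too close to call; otherwise the more negative one is named as the lower; reactants and products keep their gas-phase structures, and the solvent model is applied to these in a single-point calculation; the level B3LYP-D3(BJ)/def2-SVP and electronic energy are common to the four reaction energies; one definition serves both members: right-hand side less left-hand side, taken between the separate, relaxed molecules of the two sides.

In the gas phase, 19.6 kcal/mol is computed as the reaction energy of the cyanomethyl member, 22.3 kcal/mol as that of the ethyl member; the difference comes to 2.7 kcal/mol, and the lower value belongs to the cyanomethyl member.

The reaction energies in a conductor-like polarizable continuum model of acetonitrile are 18.1 kcal/mol (the cyanomethyl member) and 20.5 kcal/mol (the ethyl member): a difference of 2.4 kcal/mol, and the cyanomethyl member lies lower.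

The difference, the ethyl member's reaction energy less the cyanomethyl member's, is what a formal exchange would cost or give: the ethyl member's reaction forwards together with the cyanomethyl member's backwards.

As the medium changes, the cyanomethyl member's reaction energy shifts by -1.5 kcal/mol, the ethyl member's by -1.8 kcal/mol; the difference between the two changes by 0.3 kcal/mol, from +2.7 kcal/mol to +2.4 kcal/mol.

The count for this class covers 82 pairs built from 64 reactions: this change of medium shifts a reaction energy by 2.2 kcal/mol and the difference within a pair by 0.5 kcal/mol, median sizes; in eight pairs out of ten the difference changes by at most 1.1 kcal/mol; a lower member can be named in the gas phase in 65 pairs: in the conductor-like model of acetonitrile the same member is lower in 60, the other in none, and the call is too close in 5; the pairs counted for the class include this pair.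

If a further pair from the class is to be judged, the difference in the gas phase serves as the estimate in the conductor-like model of acetonitrile, to within 1.1 kcal/mol eight times out of ten; the lower member stays the lower in 60 of 65 pairs that can be ranked; a difference changes by 0.5 kcal/mol in the median, a reaction energy on its own shifts by 2.2 kcal/mol: at least twice as much; the counts compare one setting with the other and give no verdict on the continuum model.

In this pair the difference changes by 0.3 kcal/mol, within the rule's 1.1 kcal/mol; the cyanomethyl member stays the lower member, in the gas phase and in the conductor-like model of acetonitrile.

How often such an estimate holds was counted on some computed cases of the class; for further cases it may hold less often.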